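Which bonds change in `CCC(=O)[C:7](/[CH:4]=[CH:1]\[CH:8]=[CH2:3])=[O:5]>>CCC(=O)[C:7]1=[CH:4][CH:1]=[CH:8][CH2:3][O:5]1`, and what barrier does this step have? C7 is a ketone carbon: it carries the carbonyl oxygen O5, the alkene carbon C4 and, as its third neighbour, the carbonyl carbon of a propanoyl group, and two carbonyl groups stand side by side. That propanoyl group is the one substituent on the reacting atoms. C4, C1 and C8 each bear a single hydrogen beyond their neighbours in the chain. C3 is a terminal methylene group bonded to C8 alone. Double bonds join C4 to C1 and C8 to C3, with the single bond C1-C8 between them, and the C1-C4 double bond is drawn with C7 and C8 on the same side. Read from the oxygen, the reacting atoms make an open chain of six: O5, C7, C4, C1, C8, C3. The step drawn here, read from left to right, is a 6 pi electrocyclic ring closure. The two ends of that chain meet: C3-O5 forms, the one new bond of the step. C7-O5 drops to a single bond, C4-C7 rises to a double bond, C1-C4 drops to a single bond, C8-C1 rises to a double bond, and C3-C8 drops to a single bond. Every hydrogen stays on its carbon, and none of the bonds of the propanoyl group changes. What is new in `CCC(=O)[C:7]1=[CH:4][CH:1]=[CH:8][CH2:3][O:5]1` is a six-membered ring of five carbons and one oxygen: O5 is now an ether oxygen between C3 and C7, C7 is a ring carbon bearing the propanoyl group, and C3 is a ring methylene. Both barriers are electronic energies in the gas phase, counted from the reactant at its lowest located minimum, on geometries from B3LYP-D3(BJ)/def2-SVP. Between B3LYP/def2-SVP and B3LYP-D3(BJ)/def2-SVP this step's barrier moves by -2.1 kcal/mol: from 22.3 kcal/mol to 20.2 kcal/mol. Its class, 171 steps computed alike, has a median of -1.5 kcal/mol for that change, with eight of ten from -3.3 kcal/mol to -1.0 kcal/mol: this step lies inside that span. Add the class's median to a barrier at B3LYP/def2-SVP: in eight of ten or more of these steps the sum lay within 1.8 kcal/mol of the barrier at B3LYP-D3(BJ)/def2-SVP; on a next step of the class allow for as much. On this step itself 22.3 kcal/mol with the median added gives 20.8 kcal/mol, 0.6 kcal/mol from the 20.2 kcal/mol at B3LYP-D3(BJ)/def2-SVP: within that allowance.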